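`FC(F)(F)[C:1]#[CH:3].C[B:4](C)[Cl:2]>>C[B:4](C)/[C:1](C(F)(F)F)=[CH:3]\[Cl:2]`

`FC(F)(F)c1ccc([C:1]#[CH:3])cc1.C[B:4](C)[Cl:2]>>C[B:4](C)/[C:1](c1ccc(C(F)(F)F)cc1)=[CH:3]\[Cl:2]`

As drawn, from left to right, either reaction is a haloboration of an alkyne, boron and the halogen adding to one side over four centres.

The single change between the two structures is the group on C1: trifluoromethyl in the trifluoromethyl member, 4-(trifluoromethyl)phenyl in the 4-(trifluoromethyl)phenyl member. Everything else in the two drawings is shared. Each alkyne is terminal, with C1 and C3 joined by the triple bond and one hydrogen on C3. The other reactant in both is chlorodimethylborane: boron B4 carrying two methyl groups and Cl2.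

Bonds, same for both members: C1-B4 forms, C3-Cl2 forms, B4-Cl2 breaks. C1-C3 is drawn triple in the alkyne and double in the product.

Where the changed group sits: directly on C1, an atom that takes on a new bond. In the trifluoromethyl member, the carbon bearing three fluorines is joined straight to C1. In the 4-(trifluoromethyl)phenyl member, a benzene ring is joined to C1, with the trifluoromethyl group para to that link. No bond inside either group changes in the drawing.

Products: each is an alkene in which C1 carries the dimethylboryl group and the changed group, and C3 carries Cl2 and its hydrogen. B4 and Cl2 are drawn cis across the double bond.

All barriers here come from one level, B3LYP-D3(BJ)/def2-SVP, in the gas phase; gaps of 1.0 kcal/mol or less are left uncalled; a barrier means, for both members, the height above the separated molecules; the geometries come from B3LYP-D3(BJ)/def2-SVP for both kinds of energy, the harmonic frequencies from the same level; a free energy here means 298.15 K and an ideal gas at 1 atm for every molecule; the free energy, unlike the electronic energy, counts that two separate molecules give up free motion to reach one saddle point.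

In electronic energy, the trifluoromethyl member has a barrier of 15.9 kcal/mol and the 4-(trifluoromethyl)phenyl member one of 19.4 kcal/mol; the trifluoromethyl member's is the lower by 3.5 kcal/mol.

In free energy one finds a barrier of 29.0 kcal/mol for the trifluoromethyl member and of 32.4 kcal/mol for the 4-(trifluoromethyl)phenyl member, a gap of 3.4 kcal/mol with the trifluoromethyl member as the lower.

The change from electronic energy to free energy moves the trifluoromethyl member's barrier by +13.1 kcal/mol and the 4-(trifluoromethyl)phenyl member's by +13.0 kcal/mol; the gap between the two, counted as the 4-(trifluoromethyl)phenyl member's barrier less the trifluoromethyl member's, changes from +3.5 kcal/mol to +3.4 kcal/mol, by 0.1 kcal/mol.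

Taking the counted pairs of the class together, 35 pairs of 39 reactions, 12.2 kcal/mol is the median size of a barrier's move and 0.5 kcal/mol that of a gap's; eight of ten gaps move by 1.0 kcal/mol or less; counted over the 30 pairs whose gap is called in electronic energy: the same order in free energy in 29, the other order in none, too close to call in 1; this pair is among those counted.

For a further pair of this class, take the gap in electronic energy as the estimate of the gap in free energy, usually to within 1.0 kcal/mol; the barriers themselves move at least twice as far: 12.2 kcal/mol in the median against 0.5 kcal/mol; how true the harmonic treatment is lies outside these numbers.

This pair's own move of the gap, 0.1 kcal/mol, lies within the 1.0 kcal/mol of eight in ten; the pair's order holds: the trifluoromethyl member has the lower barrier in electronic energy and in free energy.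

How often such an estimate holds was counted on some computed cases of the class; for further cases it may hold less often.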